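At the reactant end of the path, before any bond has started to change, there are two molecules. The step as drawn runs `C/[N+:2]([CH2-:6])=[CH:8]/[C:5](C)=O.C/[CH:9]=[CH:3]/OC(F)(F)F>>C[N:2]1[CH2:6][C@@H:9](C)[C@H:3](OC(F)(F)F)[C@@H:8]1[C:5](C)=O`. The step drawn here, read from left to right, is a 1,3-dipolar cycloaddition of an azomethine ylide to an alkene.

Take `C/[N+:2]([CH2-:6])=[CH:8]/[C:5](C)=O`. Its centre is N2, which carries a formal positive charge and a methyl group. N2 is bonded by a double bond to C8 and by a single bond to C6. C6 is a methylene end with a formal negative charge. C8 carries one hydrogen atom and the carbonyl carbon C5, and C5 in turn carries the carbonyl oxygen and a methyl group.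

Now take `C/[CH:9]=[CH:3]/OC(F)(F)F`. Its double bond joins C9 and C3. C9 carries a methyl group and one hydrogen atom. C3 carries one hydrogen atom and an oxygen atom, and that oxygen carries the trifluoromethyl group.

The structure `C[N:2]1[CH2:6][C@@H:9](C)[C@H:3](OC(F)(F)F)[C@@H:8]1[C:5](C)=O` tells which atoms must meet. Two bonds form: C8-C3 and C6-C9. C3-C9 and N2-C8 each drop to a single bond. The drawn molecule on the right holds a five-membered ring with one nitrogen atom in it. N2 keeps its methyl group, C8 keeps the carbonyl group, C3 keeps the oxygen with its trifluoromethyl group, and C9 keeps its methyl group. The path followed in the calculation passes through an endo transition state, with the C5 carbonyl group s-cis to the N2-C8 double bond. Endo and exo go by the alkene's methyl group here, and not by its ether group.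

The two bonds to watch along this path are C8-C3 and C6-C9. Bond orders are Wiberg bond orders in the IAO basis and charges are IAO charges. Unless something else is named, barriers are counted from the complex of the two partners and given in electronic energy, in the gas phase, at B3LYP-D3(BJ)/def2-SVP.

How far does C8 stand from C3, and C6 from C9, near the start of the stretch in which the bonds change? 2% of the way along the stretch of the path in which the bonds change, the electronic energy at B3LYP-D3(BJ)/def2-SVP in the gas phase lies 5.7 kcal/mol above the complex of the two partners; C8-C3 measures 2.86 Å (bond order 0.05), C6-C9 measures 2.81 Å (0.06).

Where does the transition state lie? 41% of the stretch of the path in which the bonds change lies before the transition state.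

How high does it stand? The climb to it comes out as a barrier of 12.5 kcal/mol at B3LYP-D3(BJ)/def2-SVP in the gas phase, in electronic energy, above the complex of the two partners. Beside that value stands a barrier of 14.6 kcal/mol at ωB97M-V/def2-TZVP//B3LYP-D3(BJ)/def2-SVP in the gas phase, in electronic energy, above the complex of the two partners.

How far have the two forming bonds come at the transition state? At the transition state the two forming bonds stand, on average, at 32% of their change in bond order; under 40% counts as early and over 60% as late, so it is early; the per cent of the stretch measures something else, the place on the way. The path runs in one stage.

How far does C8 stand from C3, and C6 from C9, near the close of that stretch? 99% of the way along the stretch of the path in which the bonds change, the electronic energy at B3LYP-D3(BJ)/def2-SVP in the gas phase lies 27.0 kcal/mol below the complex of the two partners; C8-C3 measures 1.71 Å (bond order 0.88), C6-C9 measures 1.56 Å (0.97). The point at 99% of that stretch is not the path's end: its energy stands 15.4 kcal/mol above the minimum at the product end of the path. The whole step has a reaction energy of -42.4 kcal/mol at B3LYP-D3(BJ)/def2-SVP in the gas phase, in electronic energy, between the minima at the two ends of the path.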